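Student: How close can somebody get to the transition state of this step from the drawn structures alone?

Start with what the forecaster could see, and what not. It saw the two molecules, the product, the list of bonds that change, and what was asked. It saw no number of the calculation. The whole step is `C=[C:4]1C[C:1]1(C#N)[OH:3].[NH:7]=[CH2:8]>>C=[C:4](C[C:1](C#N)=[O:3])[CH2:8][NH2:7]`. To fix the names, partner A is `C=[C:4]1C[C:1]1([OH:3])C#N`, which bears C1, H3, O3 and C4, and partner B is `[CH2:8]=[NH:7]`, which bears N7 and C8. Four bonds are involved as drawn. C8-C4 forms and N7-H3 forms. C1-C4, a bond of the three-membered ring, breaks, and O3-H3 breaks. The six reacting atoms H3, O3, C1, C4, C8 and N7 close a ring at the transition state.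

Now the reasoning. The forecaster reasoned that opening the small ring would release energy. It reasoned that the new carbonyl group on C1 would add to that gain. The step should therefore give off a good deal of energy, and the forecaster inferred that the saddle point would be early. From this it expected H3 to sit closer to O3 than to N7. The oxygen-hydrogen distance should then be only somewhat stretched, and the nitrogen-hydrogen distance should still exceed that of a finished bond. On the height, the forecaster argued that a ring sigma bond would give up electrons less readily than a pi bond. It thought that the hydrogen would have some way to travel, and that a neutral imine would be a weaker acceptor than a charged one. A barrier of middling height was what it expected.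

Then the calculation, beginning with geometry. At the reactant end the calculation gives O3-H3 measuring 0.99 Å at the reactant end of the path, and at the other end it gives N7-H3 measuring 1.02 Å at the product end of the path. Between them, the saddle point shows C8-C4 at 2.28 Å and N7-H3 at 1.13 Å and C1-C4 at 1.69 Å and O3-H3 at 1.37 Å at the transition state. For how far each bond has changed a convention is needed: by bond order is meant the Wiberg bond order in the IAO basis, by charge the IAO charge, at B3LYP-D3(BJ)/def2-SVP. For the two bonds to hydrogen, O3-H3 stands at 63% of its change in bond order at the transition state, and N7-H3 stands at 61% of its change in bond order. For the two carbon-carbon bonds, C8-C4 stands at 28% of its change in bond order, and C1-C4 stands at 28% of its change in bond order. Over all four, the four forming and breaking bonds have made 45% of their change in bond order on average.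

For the energy a convention comes in too: what follows is electronic energy at ωB97M-V/def2-TZVP on geometries from B3LYP-D3(BJ)/def2-SVP in the gas phase wherever nothing else is named, with each barrier counted from the separated molecules. The calculation gives a barrier of 28.2 kcal/mol in electronic energy above the separated molecules at ωB97M-V/def2-TZVP//B3LYP-D3(BJ)/def2-SVP in the gas phase.

Now item by item. On the height of the barrier: the blind forecast of 24.0 kcal/mol for the barrier in electronic energy above the separated molecules at ωB97M-V/def2-TZVP//B3LYP-D3(BJ)/def2-SVP in the gas phase came out 4.2 kcal/mol too low. On where the saddle point lies: the blind forecast that the transition state would be early does not hold: the saddle point is central. On the bond to nitrogen: the blind forecast of 1.35 Å for N7-H3 at the transition state came out 0.22 Å too long. On the bond to oxygen: the forecast of 1.12 Å for O3-H3 came out 0.25 Å too short.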